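`Br[c:7]1o[cH:9][cH:6][cH:5]1.N/C(=[O+]\[B-](F)(F)F)[CH:1]=[CH2:2]`

Let us start with the bonds, because everything you want to know later hangs on them. C7-C2 forms and C9-C1 forms. Those are the only two bonds that are made, and as drawn nothing is broken outright. Around them the drawn double bonds are rearranged: C7-C5 drops to a single bond, C6-C9 drops to a single bond, C2-C1 drops to a single bond, and C5-C6 rises to a double bond.

Who are the two molecules? One is `Br[c:7]1o[cH:9][cH:6][cH:5]1`, a ring of five atoms with bromine on C7 and the ring oxygen between C7 and C9. The other is `N/C(=[O+]\[B-](F)(F)F)[CH:1]=[CH2:2]`, where C1 carries the amide carbon whose oxygen holds the trifluoroborane unit, and C2 is the free methylene end. Join them as described and you get `N/C(=[O+]\[B-](F)(F)F)[C@H:1]1[C@@H:9]2O[C@@:7](Br)([CH:5]=[CH:6]2)[CH2:2]1`, in which the oxygen bridges C7 and C9.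

What does the saddle point look like? The reacting atoms form a ring of six atoms there, the approach is endo, the amide partner is s-cis, and boron is anti. All geometries were optimised at B3LYP-D3(BJ)/def2-SVP; each further level is a single point on those structures.

Now the questions. How high is the barrier at the geometry's own level? What do the other two levels make of the same structures? Before any energy you need the convention: energies are given in electronic energy at B3LYP-D3(BJ)/def2-SVP in the gas phase, unless something else is named, and a barrier is counted from the separated molecules.

For this cycloaddition, the barrier in electronic energy above the separated molecules in the gas phase, always with the saddle point and the minima on both sides as optimised at B3LYP-D3(BJ)/def2-SVP, comes to 6.5 kcal/mol at B3LYP-D3(BJ)/def2-SVP, 7.6 kcal/mol at M06-2X/6-31G(d) and 13.7 kcal/mol at ωB97X-D/def2-TZVP.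

And the reaction energies? At the geometry's own level the calculation finds a -13.2 kcal/mol reaction energy in electronic energy between the separate, relaxed molecules of the two sides at B3LYP-D3(BJ)/def2-SVP in the gas phase. Next comes a -19.5 kcal/mol reaction energy in electronic energy between the separate, relaxed molecules of the two sides at M06-2X/6-31G(d)//B3LYP-D3(BJ)/def2-SVP in the gas phase. The third level yields a -13.8 kcal/mol reaction energy in electronic energy between the separate, relaxed molecules of the two sides at ωB97X-D/def2-TZVP//B3LYP-D3(BJ)/def2-SVP in the gas phase.

That leaves the shifts of the barrier, taken in the same order. Set against B3LYP-D3(BJ)/def2-SVP, M06-2X/6-31G(d)//B3LYP-D3(BJ)/def2-SVP raises the barrier, counted from the separated molecules, by 1.1 kcal/mol, both in electronic energy in the gas phase. Set against B3LYP-D3(BJ)/def2-SVP, ωB97X-D/def2-TZVP//B3LYP-D3(BJ)/def2-SVP raises the barrier, counted from the separated molecules, by 7.1 kcal/mol, both in electronic energy in the gas phase.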